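Which bonds have to be made and broken in `C1CC1N=[C:3]=[N:2]C1CC1.C[C:5](=[O:6])[OH:9]>>C[C:5]([O:6]/[C:3](=N\C1CC1)[NH:2]C1CC1)=[O:9]`? You need two new ones, N2-H9 and C3-O6, and you lose one, O9-H9. As drawn, from left to right, this step is an addition of a carboxylic acid to a carbodiimide over a ring of six, giving the O-acylisourea. What are the two molecules? On the left you have the carbodiimide `[C:3](=NC1CC1)=[N:2]C1CC1`: C3 is its central carbon, with a double bond to N2 and a double bond to the other nitrogen, and each nitrogen carries a cyclopropyl group, a ring of three carbons. Beside it stands acetic acid, `C[C:5](=[O:6])[OH:9]`: C5 carries a methyl group, the carbonyl oxygen O6 and the hydroxyl oxygen O9, and O9 holds H9. Where does H9 go? It passes from O9 to N2. And the bonds around the new link? O6-C5 drops to a single bond, C5-O9 rises to a double bond, and N2-C3 drops to a single bond. In the product `C[C:5](=[O:9])[O:6]/[C:3](=N\C1CC1)[NH:2]C1CC1`, C3 stands between three atoms: O6, N2 and the other nitrogen. The level is B3LYP-D3(BJ)/def2-SVP throughout, and the kind of energy is electronic; the structures are the gas-phase ones throughout, and a solvent model is laid on them in single-point calculations; as its zero a barrier has the separated molecules. This step's barrier is 4.5 kcal/mol in a conductor-like polarizable continuum model of acetonitrile and 6.3 kcal/mol in the SMD (solvation model based on density) continuum model of acetonitrile; the shift with the change of model is +1.8 kcal/mol. Taking the 47 counted steps of the class together, eight of ten shifts lie from +0.6 kcal/mol to +1.2 kcal/mol, around a median of +0.9 kcal/mol; this step belongs to those counted and lies above that span. Turning to a further step of this class, the class's rule gives that step's barrier in the SMD model of acetonitrile as the one in the conductor-like model of acetonitrile plus 0.9 kcal/mol, in most cases within 0.3 kcal/mol, the span's greatest distance from the median; the margin takes up the spread of the shift: how near a continuum model comes to a real solvent is another matter. For the step at hand, 4.5 kcal/mol plus 0.9 kcal/mol gives 5.4 kcal/mol; computed in the SMD model of acetonitrile, the barrier is 6.3 kcal/mol, and that leaves 0.9 kcal/mol, outside the margin; without the 0.9 kcal/mol of the rule the gap is 1.8 kcal/mol.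

How often such an estimate holds was counted on some computed cases of the class; for further cases it may hold less often.

On the same geometries the more reliable ωB97M-V/def2-TZVP puts this step's gas-phase barrier 6.4 kcal/mol higher than B3LYP-D3(BJ)/def2-SVP does.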